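In the nitrone `C=CC[N+:7](=[CH2:9])[O-:1]`, N7 carries an allyl group, a double bond to the methylene carbon C9, and the oxygen O1; N7 bears a formal positive charge and O1 a formal negative one. C9 has two hydrogens and N7 as its one heavy neighbour, and O1 has N7 as its one neighbour. In the alkyne `COB(OC)[C:4]#[CH:5]`, C4 and C5 share a triple bond; C4 carries a boron atom with two methoxy groups, and C5 carries a hydrogen. The reaction as drawn is `C=CC[N+:7](=[CH2:9])[O-:1].COB(OC)[C:4]#[CH:5]>>C=CC[N:7]1[CH2:9][C:4](B(OC)OC)=[CH:5][O:1]1`. The step drawn here, read from left to right, is a 1,3-dipolar cycloaddition of a nitrone to an alkyne.

Two bonds form, C9-C4 and O1-C5. The drawing thus pairs the methylene end C9 with the boron-bearing carbon C4, and the oxygen O1 with the terminal carbon C5. The product holds a five-membered ring. Read around that ring, N7 is bound to C9, C9 to C4, C4 to C5, C5 to O1, and O1 back to N7. C9-N7 drops to a single bond, and C4-C5 is drawn as a double bond on the product side. In the product N7 and O1 carry no formal charge. The boron atom with its two methoxy groups stays on C4, the allyl group stays on N7, and the carbon-carbon double bond of the allyl group is drawn alike on both sides.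

What the drawing leaves open is how the energy runs between the two sides, and that takes a calculation. For the numbers that come next, unless something else is named, barriers are counted from the complex of the two partners and given in electronic energy, in the gas phase, at B3LYP-D3(BJ)/def2-SVP. Likewise, bond orders are Wiberg bond orders in the IAO basis. As computed, the path runs in one stage. The atoms to watch in the calculation are C9 with C4 and O1 with C5: once 25% of the stretch of the path in which the bonds change lies behind, the electronic energy at B3LYP-D3(BJ)/def2-SVP in the gas phase has come to 10.1 kcal/mol above the complex of the two partners; C9-C4 measures 2.47 Å (bond order 0.15), O1-C5 measures 2.11 Å (0.24).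

Where does the transition state lie? 42% of the stretch of the path in which the bonds change lies before the transition state. How high does it stand? The climb to it comes out as a barrier of 12.7 kcal/mol in electronic energy above the complex of the two partners at B3LYP-D3(BJ)/def2-SVP in the gas phase. Beside it stands a barrier of 15.4 kcal/mol in electronic energy above the complex of the two partners at ωB97M-V/def2-TZVP//B3LYP-D3(BJ)/def2-SVP in the gas phase. How far have the bond changes come at that saddle point? Judged by how far the bond changes have come at the transition state, 34% on average (under 40% early, over 60% late), the transition state is early; the per cent of the stretch says where it lies on the way, which is another measure.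

Then C9 with C4 and O1 with C5 come up again: once 76% of the stretch of the path in which the bonds change lies behind, the electronic energy at B3LYP-D3(BJ)/def2-SVP in the gas phase has come to 8.9 kcal/mol below the complex of the two partners; C9-C4 measures 1.88 Å (bond order 0.76), O1-C5 measures 1.52 Å (0.90). From the point at 76% of that stretch the energy has 32.6 kcal/mol yet to fall to the minimum at the product end of the path. The calculation gives a -41.5 kcal/mol reaction energy in electronic energy between the minima at the two ends of the path at B3LYP-D3(BJ)/def2-SVP in the gas phase.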